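Let us put on the board what the forecaster could see, and what not. It had the two drawn structures, the list of bonds that change, the method and the medium. It had none of the energies, lengths or bond orders that we have. The reactant is `CC(=C=O)/C=C(/N)O` and the product is `CC1=C(O)C1C(N)=O`, and with labels on the reacting atoms the step reads `CC(=[C:9]=[O:8])/[CH:1]=[C:3](/N)[OH:4]>>CC1=[C:9]([OH:8])[CH:1]1[C:3](N)=[O:4]`.

We read the drawing together. C9 is the central carbon of the ketene unit and carries O8. C1 is the carbon next to the methyl-bearing carbon, and C3 next to it carries the amino group and the hydroxyl group made of O4 and H4. C1 and C9 both hang on the methyl-bearing carbon, so a three-membered ring closes when C1-C9 forms. In the same step O4-H4 breaks and O8-H4 forms, which leaves a hydroxyl group on the ring double bond and an amide group on the saturated ring carbon. C3-C1 drops to a single bond. C3-O4 rises to a double bond. C9-O8 drops to a single bond. The six named atoms, C1, C3, O4, H4, O8 and C9, make up the ring of reacting atoms at the saddle point.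

Now the forecast. The forecaster reasoned that C1 would attack C9 while the hydrogen travels from one oxygen to the other. It expected the cost of building so small a ring to weigh on the climb above everything else. The forecaster judged the effects of the amino group and the methyl group to be small beside the bending of the ketene framework that should be needed to bring C1 onto C9. The forecaster concluded that the climb would be steep. The forecaster argued that the ring should be closed to a large extent before O8 could become basic enough to take the hydrogen, so it expected a fairly tight carbon-carbon contact at the saddle point. It expected the new oxygen-hydrogen bond to be advanced there as well. The forecaster pictured a transition state displaced toward the product.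

We turn to the geometry that the calculation gives, and we begin with the ring closure. The saddle point has C1-C9 at 1.62 Å at the transition state, and the forecast of 1.95 Å for C1-C9 was 0.33 Å too long. For scale, we note beside it C1-C9 at 1.49 Å at the product end of the path. Next we look at the hydrogen on its way between the two oxygens. The calculation places O8-H4 at 1.27 Å at the transition state, and the forecast of 1.25 Å for O8-H4 was 0.02 Å too short, which counts as a hit. On the side that the hydrogen leaves, O4-H4 at the transition state, 1.20 Å, is shorter than O8-H4, 1.27 Å. The motion across the top is worth a glance too: the calculation finds a single imaginary frequency of 1204i cm-1. Within that mode, of the stretching of the three forming and breaking bonds in the imaginary mode, C1-C9 makes up 1%, while of the stretching of the three forming and breaking bonds in the imaginary mode, O4-H4 makes up 50%.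

How high is the climb? A word on conventions before the number goes on the board: energies are given in electronic energy at ωB97M-V/def2-TZVP//B3LYP-D3(BJ)/def2-SVP in the gas phase, unless something else is named, and a barrier is counted from the minimum at the reactant end of the path. For this step the calculation gives a barrier of 33.0 kcal/mol in electronic energy above the minimum at the reactant end of the path at ωB97M-V/def2-TZVP//B3LYP-D3(BJ)/def2-SVP in the gas phase, and the blind forecast of 40.0 kcal/mol for the barrier in electronic energy above the minimum at the reactant end of the path at ωB97M-V/def2-TZVP//B3LYP-D3(BJ)/def2-SVP in the gas phase was 7.0 kcal/mol too high. For the other side of the hill it gives a reaction energy in electronic energy between the minima at the two ends of the path at ωB97M-V/def2-TZVP//B3LYP-D3(BJ)/def2-SVP in the gas phase that comes to 14.4 kcal/mol.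

What remains is where along the way the saddle point lies. For that we count in bond orders, and by bond order is meant the Wiberg bond order in the IAO basis, by charge the IAO charge, at B3LYP-D3(BJ)/def2-SVP. By the calculation, C1-C9 has covered 73% of the way to its product bond order at the transition state. For the two bonds to the hydrogen, O8-H4 has covered 45% of the way to its product bond order, and O4-H4 has covered 44% of the way to its product bond order. Averaged by the calculation, the three forming and breaking bonds have made 54% of their change in bond order on average. On the position of the transition state: the blind forecast that the transition state would be late does not hold: the saddle point is central.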